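The question is which bonds form when `[CH2:5]=[CH:3][C:6](=[CH2:7])OC` meets `C=C1CC(=O)OC1=O`, and how high the barrier is on each of the four paths computed.

The methoxy group stands on C6 of the diene `CO[C:6]([CH:3]=[CH2:5])=[CH2:7]`. C6 also carries the methylene end C7 and is joined to C3, and C3 carries the other methylene end, C5. In the dienophile `O=C1C[C:4](=[CH2:1])C(=O)O1`, C4 belongs to a five-membered anhydride ring and is double-bonded to the methylene end C1. C4 stands next to a ring carbonyl carbon on one side and a ring methylene carbon on the other, and C1 bears two hydrogens.

The diene ends can meet the dienophile atoms in two ways. The para connection has the new bonds C5-C4 and C7-C1 and gives `CO[C:6]1=[CH:3][CH2:5][C@:4]2([CH2:1][CH2:7]1)CC(=O)OC2=O`. The meta connection has the new bonds C5-C1 and C7-C4 and gives `CO[C:6]1=[CH:3][CH2:5][CH2:1][C@@:4]2(CC(=O)OC2=O)[CH2:7]1`. On both, C3-C6 rises to a double bond. C5-C3 drops to a single bond, C6-C7 drops to a single bond and C4-C1 drops to a single bond. Each connection goes by two names, endo and exo, with the same bonds changing, and in all four paths the reacting atoms form a ring of six atoms at the transition state.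

From the structures the forecaster reasoned that the methoxy group on C6 would push the largest occupied-orbital coefficient onto C7. It reasoned that the carbonyl on C4 would place the largest empty-orbital coefficient on C1. The forecaster argued that matching these coefficients would join C7 to C1 and C5 to C4. It argued that the meta paths would bring a weaker orbital match between C7 and the fully substituted C4. For each connection the forecaster expected that the endo path would lie below the exo path through overlap of the carbonyl with the diene orbital. It judged that the connection would count for more than endo or exo, and that both para paths would sit below both meta paths.

Unless something else is named, an energy here is an electronic energy at ωB97M-V/def2-TZVP on geometries from B3LYP-D3(BJ)/def2-SVP in the gas phase, and a barrier is counted from the separated molecules. The blind forecast that the barriers would rise in the order the endo para path, the exo para path, the endo meta path and the exo meta path holds as far as the calculation tells them apart: in rising order of the barrier in electronic energy above the separated molecules at ωB97M-V/def2-TZVP//B3LYP-D3(BJ)/def2-SVP in the gas phase: the endo para path, 14.5 kcal/mol; the exo para path, 16.6 kcal/mol, and the exo meta path, 17.2 kcal/mol, and the endo meta path, 17.4 kcal/mol, about the same.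

Bond orders are Wiberg bond orders in the IAO basis and charges are IAO charges, at B3LYP-D3(BJ)/def2-SVP. How far have the two new bonds come on each path? Start with the new bonds C5-C4 and C7-C1: the two forming bonds have made 30% of their change in bond order on average at the transition state of the endo para path. At the transition state of the endo para path, C5-C4 is less advanced than C7-C1. The dienophile atoms there carry -0.13 e on C4 at the transition state of the endo para path and -0.22 e on C1.

Turn to the new bonds C5-C1 and C7-C4: the two forming bonds have made 38% of their change in bond order on average at the transition state of the exo meta path. C5-C1 is further along than C7-C4 at the transition state of the exo meta path. The dienophile atoms there carry -0.26 e on C1 at the transition state of the exo meta path and -0.06 e on C4.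

Back on the para connection, the two forming bonds have made 36% of their change in bond order on average at the transition state of the exo para path. C7-C1 is further along than C5-C4 at the transition state of the exo para path. The dienophile atoms there carry -0.12 e on C4 at the transition state of the exo para path and -0.23 e on C1.

On the meta connection again, the two forming bonds have made 37% of their change in bond order on average at the transition state of the endo meta path. At the transition state of the endo meta path, C7-C4 is less advanced than C5-C1. The dienophile atoms there carry -0.25 e on C1 at the transition state of the endo meta path and -0.08 e on C4.

Now the verdict within the para connection: the endo para path is favoured over the exo para path, of the paths computed. In numbers, the barrier in electronic energy above the separated molecules at ωB97M-V/def2-TZVP//B3LYP-D3(BJ)/def2-SVP in the gas phase of the endo para path lies 2.1 kcal/mol below that of the exo para path. Across the connections, the barrier in electronic energy above the separated molecules at ωB97M-V/def2-TZVP//B3LYP-D3(BJ)/def2-SVP in the gas phase of the endo para path lies 2.7 kcal/mol below that of the exo meta path. For the remaining pair, the barrier in electronic energy above the separated molecules at ωB97M-V/def2-TZVP//B3LYP-D3(BJ)/def2-SVP in the gas phase of the endo para path lies 2.9 kcal/mol below that of the endo meta path.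

Where on the path do these saddle points lie? The transition state is early in all four paths. How evenly do the two new bonds form on each path? In rising order of the synchronicity at the transition state: the endo para path, 0.45; the exo para path, 0.54; the endo meta path, 0.66, and the exo meta path, 0.71, about the same.

The two products remain to be compared with the starting molecules: in rising order of the reaction energy in electronic energy between the separate, relaxed molecules of the two sides at ωB97M-V/def2-TZVP//B3LYP-D3(BJ)/def2-SVP in the gas phase: the endo para path, -48.5 kcal/mol, and the exo para path, -48.5 kcal/mol, and the endo meta path, -48.1 kcal/mol, and the exo meta path, -48.1 kcal/mol, about the same.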